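`O=[C:3]=[CH:6]Br.CC(C)(C)[CH:1]=[O:4]>>CC(C)(C)[C@H:1]1[C@H:6](Br)[C:3](=O)[O:4]1`

`O=[C:3]=[CH:6]F.CC(C)(C)[CH:1]=[O:4]>>CC(C)(C)[C@H:1]1[C@H:6](F)[C:3](=O)[O:4]1`

Read from left to right, both reactions drawn here are of one class: each is a [2+2] cycloaddition of a ketene with a carbonyl compound to a beta-lactone.

The one change between the two drawings is the halogen on C6: bromine in the bromo member, fluorine in the fluoro member. In each reaction one partner is a ketene carrying that halogen. C6 bears the halogen and a hydrogen and is double-bonded to C3, and C3 is double-bonded to its own oxygen as well. The other partner, the same in both members, is an aldehyde: its carbonyl carbon C1 bears a tert-butyl group and a hydrogen, and O4 is its carbonyl oxygen.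

In both members two new bonds form: C6-C1 joins the halogen-bearing ketene carbon to the aldehyde carbon, and C3-O4 joins the central ketene carbon to the aldehyde oxygen. C6-C3 drops to a single bond, and C1-O4 drops to a single bond. C3 keeps its own oxygen as a carbonyl group. The halogen sits directly on C6, an atom that gains a new bond, and next to C3, which gains one too. Each product is a beta-lactone, with a four-membered ring. In that ring O4 links C1 to the carbonyl carbon C3, and C6 joins C3 to C1, still bearing its halogen.

The kind of energy and the medium stay the same throughout: electronic energy, in the gas phase; a barrier means, for both members, the height above the separated molecules; one set of geometries, from B3LYP-D3(BJ)/def2-SVP, serves both levels; which barrier is the lower is said only for gaps over 1.0 kcal/mol. For the bromo member the barrier at B3LYP-D3(BJ)/def2-SVP is 13.3 kcal/mol, for the fluoro member it is 7.2 kcal/mol; between the two lies a gap of 6.1 kcal/mol, the fluoro member being the lower. At B3LYP-D3(BJ)/def2-TZVP, the bromo member has a barrier of 15.7 kcal/mol and the fluoro member one of 9.2 kcal/mol, a gap of 6.5 kcal/mol with the fluoro member as the lower. The bromo member's barrier moves by +2.4 kcal/mol from B3LYP-D3(BJ)/def2-SVP to B3LYP-D3(BJ)/def2-TZVP, the fluoro member's by +2.0 kcal/mol: the gap (the fluoro member's barrier less the bromo member's) goes from -6.1 kcal/mol to -6.5 kcal/mol and so moves by 0.4 kcal/mol. For the 461 pairs counted in this class, which 357 reactions make up, a barrier's move has a median size of 2.8 kcal/mol, a gap's move one of 0.4 kcal/mol, and eight of ten gaps move by no more than 0.8 kcal/mol; among the 338 pairs with a called gap at B3LYP-D3(BJ)/def2-SVP the order is the same at B3LYP-D3(BJ)/def2-TZVP for 323, the other way round for none and too close to call for 15; this pair is among those counted. Turning to a further pair of the class, the gap at B3LYP-D3(BJ)/def2-SVP carries over to B3LYP-D3(BJ)/def2-TZVP as it is, within 0.8 kcal/mol in eight cases of ten; against a gap's 0.4 kcal/mol, a barrier's own median move is 2.8 kcal/mol: twice as much or more; none of these numbers says how accurate either level is. This pair's own move of the gap, 0.4 kcal/mol, lies within the 0.8 kcal/mol of eight in ten; the pair's order holds: the fluoro member has the lower barrier at B3LYP-D3(BJ)/def2-SVP and at B3LYP-D3(BJ)/def2-TZVP.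

How often such an estimate holds was counted on some computed cases of the class; for further cases it may hold less often.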